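`[CH-:7]=[NH2+:2].CO/C(C)=[CH:6]/N`

I draw the step before I look at any energy. C7-C6 forms, C7-H6 forms and C6-H6 breaks, while C7-N2 drops to a single bond. So two bonds form and one breaks. The partners are `[CH-:7]=[NH2+:2]`, with the formal negative charge on C7 and the formal positive charge on N2, and `CO/C(C)=[CH:6]/N`, where C6 is the alkene carbon that carries H6 and the amino group. The other alkene carbon carries the methoxy and methyl groups. In the product `CO/C(C)=[C:6](/N)[CH2:7][NH2:2]`, C6 keeps its double bond and its amino group, and C7 is bonded to C6, the former H6 and N2.

At the saddle point three of the four named atoms form a ring, and a bond that changes lies outside it. The saddle point and the minima on both sides were optimised at B3LYP-D3(BJ)/def2-SVP. Every other level here is a single point on those geometries.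

When I read a barrier in a paper, I look for the level printed beside it. How high is the barrier for this step? What do other levels give for this same saddle point, and what part does the dispersion term play?

For the energies, the level is B3LYP-D3(BJ)/def2-SVP in the gas phase and the energies are given in electronic energy, unless something else is named; a barrier is counted from the separated molecules. The starting figure is a barrier in electronic energy above the separated molecules at B3LYP-D3(BJ)/def2-SVP in the gas phase that comes to 17.9 kcal/mol.

Now the single points. The first one gives a barrier in electronic energy above the separated molecules at B3LYP/def2-SVP//B3LYP-D3(BJ)/def2-SVP in the gas phase that comes to 22.5 kcal/mol. The second comes out as a barrier in electronic energy above the separated molecules at M06-2X/def2-TZVP//B3LYP-D3(BJ)/def2-SVP in the gas phase that comes to 26.2 kcal/mol. The third returns a barrier in electronic energy above the separated molecules at ωB97M-V/def2-TZVP//B3LYP-D3(BJ)/def2-SVP in the gas phase that comes to 27.0 kcal/mol.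

Next come the gaps, in the same order. Beginning with the dispersion term, at B3LYP-D3(BJ)/def2-SVP, in electronic energy, the D3(BJ) dispersion term lowers the barrier, counted from the separated molecules, by 4.6 kcal/mol. For the second single point, in electronic energy in the gas phase, the change from B3LYP-D3(BJ)/def2-SVP to M06-2X/def2-TZVP//B3LYP-D3(BJ)/def2-SVP raises the barrier, counted from the separated molecules, by 8.3 kcal/mol. And for the third, in electronic energy in the gas phase, the change from B3LYP-D3(BJ)/def2-SVP to ωB97M-V/def2-TZVP//B3LYP-D3(BJ)/def2-SVP raises the barrier, counted from the separated molecules, by 9.1 kcal/mol.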